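`CCC[C-:5]([C:9](C)=[CH2:6])[N+:7](C)=[CH2:8]>>CCC[C:5]1=[C:9](C)[CH2:6][CH2:8][N:7]1C`

`C[C:9](=[CH2:6])[C-:5](c1ccc(Br)cc1)[N+:7](C)=[CH2:8]>>C[C:9]1=[C:5](c2ccc(Br)cc2)[N:7](C)[CH2:8][CH2:6]1`

Read from left to right, both reactions drawn here are of one class: each is a 1,5-electrocyclisation of a C-vinyl azomethine ylide.

The same five atoms do the work in the propyl member and in the 4-bromophenyl member. As drawn, C5 carries the negative charge and N7 the positive one. N7 also holds a methyl group and a double bond to the methylene carbon C8. C5 is joined to C9, which holds a methyl group and a double bond to the methylene carbon C6. In both reactions a new bond, C8-C6, forms and closes the ring. No bond breaks outright: N7-C8 drops to a single bond, C9-C6 drops to a single bond, and C5-C9 rises to a double bond. The one group that is changed sits directly on C5. It is a three-carbon chain in the propyl member, and a benzene ring with bromine opposite the point of attachment in the 4-bromophenyl member. So the group stands on a reacting atom, one atom away from each end of the new bond. Each product is a neutral five-membered ring with one nitrogen in it. Its ring atoms are N7, C5, C9, C6 and C8, and the group stays on C5.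

A barrier means, for both members, the height above the reactant at its lowest located minimum; each structure is the one optimised at B3LYP-D3(BJ)/def2-SVP, whatever the level of its energy; the kind of energy and the medium stay the same throughout: electronic energy, in the gas phase; a gap is called only where it is larger than 1.0 kcal/mol.

At B3LYP-D3(BJ)/def2-SVP the barrier is 8.8 kcal/mol for the propyl member and 11.1 kcal/mol for the 4-bromophenyl member; between the two lies a gap of 2.3 kcal/mol, the propyl member being the lower.

At B3LYP-D3(BJ)/def2-TZVP one finds a barrier of 9.5 kcal/mol for the propyl member and of 11.5 kcal/mol for the 4-bromophenyl member: the two lie 2.0 kcal/mol apart, and the propyl member has the lower barrier.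

Set against B3LYP-D3(BJ)/def2-SVP, B3LYP-D3(BJ)/def2-TZVP moves the propyl member's barrier by +0.7 kcal/mol and the 4-bromophenyl member's by +0.4 kcal/mol; with its sign, as the 4-bromophenyl member's barrier less the propyl member's, the gap reads +2.3 kcal/mol and then +2.0 kcal/mol: a move of 0.3 kcal/mol.

Over 154 counted pairs, made of 112 reactions of this class, a single barrier moves by a median of 0.7 kcal/mol, the gap of a pair by a median of 0.2 kcal/mol, signs left aside; eight of ten gaps stay within 0.4 kcal/mol; of the 79 pairs with a called gap at B3LYP-D3(BJ)/def2-SVP the order is the same at B3LYP-D3(BJ)/def2-TZVP for 70, the other way round for none and too close to call for 9; this pair is among those counted.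

Turning to a further pair of the class, the gap at B3LYP-D3(BJ)/def2-TZVP is estimated as the gap at B3LYP-D3(BJ)/def2-SVP, plus or minus 0.4 kcal/mol in eight cases of ten; the barriers themselves move at least twice as far: 0.7 kcal/mol in the median against 0.2 kcal/mol; these numbers leave aside how near either level comes to the truth.

With 0.3 kcal/mol, the move of this pair's gap lies within the allowance of 0.4 kcal/mol; the order of the two holds, with the propyl member the lower at B3LYP-D3(BJ)/def2-SVP as at B3LYP-D3(BJ)/def2-TZVP.

How often such an estimate holds was counted on some computed cases of the class; for further cases it may hold less often.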